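`COC(=O)CC/[C:2]([CH2:7]CC(=O)OC)=[O+:4]/[O-:6]`

As someone who makes molecules, I start with the drawing and what sits on each reacting atom. C2 is the central carbon. It carries O4, and O4 carries O6, with a formal positive charge on O4 and a formal negative charge on O6. C2 also holds two identical chains, each made of two methylene groups and ending in a methyl ester. In one of these chains, the methylene next to C2 is C7, and H7 is one of its two hydrogens. Between C7 and O6 stand two atoms, C2 and O4.

The step is drawn as `COC(=O)CC/[C:2]([CH2:7]CC(=O)OC)=[O+:4]/[O-:6]>>COC(=O)CC/[C:2](=[CH:7]/CC(=O)OC)[O:4][OH:6]`. On the right, the former H7 sits on O6, the formal charges are gone, and C7 keeps one hydrogen and the rest of its chain. The second chain on C2 and both ester groups are drawn alike on the two sides. H7-C7 breaks and H7-O6 forms. C2-O4 drops to a single bond, and C7-C2 rises to a double bond. The step drawn here, read from left to right, is a 1,4-shift of a hydrogen from the syn alkyl group of a carbonyl oxide to its end oxygen.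

The drawing leaves two things open: where along the way the top of the climb lies, and how high it is. Unless something else is named, an energy here is an electronic energy at B3LYP-D3(BJ)/def2-SVP in the gas phase, and a barrier is counted from the minimum at the reactant end of the path. By bond order is meant the Wiberg bond order in the IAO basis.

The atom to watch is H7, which has C7 on one side and O6 on the other. Where does H7 stand between those two atoms partway up? At 26% of the stretch of the path in which the bonds change the electronic energy at B3LYP-D3(BJ)/def2-SVP in the gas phase is 16.0 kcal/mol above the minimum at the reactant end of the path, with H7-O6 at 1.44 Å (bond order 0.27), H7-C7 at 1.27 Å (0.61).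

Where does the transition state lie? The transition state lies at 34% of the stretch of the path in which the bonds change. How high is the top of the climb? The calculation gives a barrier in electronic energy above the minimum at the reactant end of the path at B3LYP-D3(BJ)/def2-SVP in the gas phase that comes to 18.3 kcal/mol. Beside that stands a barrier in electronic energy above the minimum at the reactant end of the path at ωB97M-V/def2-TZVP//B3LYP-D3(BJ)/def2-SVP in the gas phase that comes to 18.2 kcal/mol. How far have the bond changes come at the top? Judged by how far the bond changes have come at the transition state, 49% on average (under 40% early, over 60% late), the transition state is central; the per cent of the stretch says where it lies on the way, which is another measure. The path runs in one stage.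

Now back to H7, this time past the transition state, with the same two atoms in view. There, at 96% of the stretch of the path in which the bonds change the electronic energy at B3LYP-D3(BJ)/def2-SVP in the gas phase is 3.4 kcal/mol above the minimum at the reactant end of the path, with H7-O6 at 0.99 Å (bond order 0.81), H7-C7 at 2.14 Å (0.05). The point at 96% of that stretch is not the path's end: its energy stands 11.3 kcal/mol above the minimum at the product end of the path. The step as a whole comes out with a reaction energy in electronic energy between the minima at the two ends of the path at B3LYP-D3(BJ)/def2-SVP in the gas phase that comes to -7.9 kcal/mol.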